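Study notes on this step: `C/[CH:3]=[CH:7]/[CH:4]=[O:1].C1C[CH:9]=[CH:2]1>>C[C@H:3]1[CH:7]=[CH:4][O:1][C@H:9]2CC[C@@H:2]12`.

The forecaster at once mistook the methyl-bearing carbon of the open chain for its more nucleophilic end, though as the β carbon of an enal it is the electrophilic end. The step drawn here, read from left to right, is a hetero-Diels-Alder reaction of a heterodiene with an alkene. Partner A is `C/[CH:3]=[CH:7]/[CH:4]=[O:1]`, which bears O1, C3, C4 and C7, and partner B is `[CH:9]1=[CH:2]CC1`, which bears C2 and C9. On the drawing, C3 carries the methyl group and O1 is the carbonyl oxygen at the other end of the chain, while C2 and C9 are the two alkene carbons of the four-membered ring. C3-C2 and O1-C9 form, which closes a ring of six atoms fused to the four-membered ring. C7-C4 rises to a double bond, while C3-C7, C4-O1 and C2-C9 each drop to a single bond.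

The forecaster reasoned that the carbonyl oxygen would engage later than the carbon end. It mistakenly thought the carbon-oxygen bond would also be intrinsically longer at a partial stage, though such a bond is by nature shorter than a carbon-carbon one. The forecaster judged partner B to be electronically unactivated. The two partial bonds should then differ in length, with the carbon-carbon one the shorter.

For the barrier, the forecaster assumed a sluggish reaction between unactivated partners. It expected the four-membered ring of partner B to help only a little. It thought the methyl group on C3 would slightly hinder the approach, and that the loss of entropy would add to the free-energy cost. Both partial bonds were expected to be long and the product bonds still unformed, and the forecaster concluded that the transition state would be early.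

Now the calculation. It locates the endo transition state, with a single imaginary frequency of 514i cm-1. Along the path the bonds change in one stage.

Energies next: unless something else is named, an energy here is a free energy (low modes after Grimme, 1 M) at ωB97M-V/def2-TZVP on geometries from B3LYP-D3(BJ)/def2-SVP in the gas phase and a barrier is counted from the complex of the two partners. For the cost of bending both partners into that geometry, the 17.8 kcal/mol of electronic energy to distort partner A, the 11.0 kcal/mol of electronic energy to distort partner B and the electronic interaction energy of -13.2 kcal/mol between them add up to the barrier of 15.6 kcal/mol in electronic energy above the separated molecules at B3LYP-D3(BJ)/def2-SVP in the gas phase. The step carries a 26.8 kcal/mol barrier above the complex of the two partners, in free energy (low modes after Grimme, 1 M) at ωB97M-V/def2-TZVP//B3LYP-D3(BJ)/def2-SVP in the gas phase. The blind forecast of 27.0 kcal/mol for the barrier in free energy (low modes after Grimme, 1 M) above the complex of the two partners at ωB97M-V/def2-TZVP//B3LYP-D3(BJ)/def2-SVP in the gas phase proved 0.2 kcal/mol too high, which counts as a hit. Across the whole step the calculation has a reaction energy that comes to -23.1 kcal/mol between the minima at the two ends of the path, in free energy (low modes after Grimme, 1 M) at ωB97M-V/def2-TZVP//B3LYP-D3(BJ)/def2-SVP in the gas phase.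

Geometry of the saddle point, carbon side: the optimised structure has a C3-C2 distance of 2.05 Å at the transition state, set against a C3-C2 distance of 1.53 Å at the product end of the path. The blind forecast of 2.15 Å for C3-C2 at the transition state proved 0.10 Å too long, which counts as a hit. The oxygen side shows an O1-C9 distance of 2.17 Å, set against an O1-C9 distance of 1.43 Å at the product end of the path. The blind forecast of 2.45 Å for O1-C9 at the transition state proved 0.28 Å too long. Of the stretching of the two forming bonds in the imaginary mode, C3-C2 makes up 72%.

On to the electrons. The charges are IAO charges and the bond orders are of Wiberg's kind, in the IAO basis, at B3LYP-D3(BJ)/def2-SVP. Between the two molecules, partner A has taken up 0.17 e of charge at the transition state, and partner B has given up 0.17 e of charge at the transition state. For the ring carbon, the path starts with C9 with a charge of -0.13 e at the reactant end of the path and reaches C9 with a charge of -0.02 e at the transition state. The oxygen starts with O1 with a charge of -0.40 e at the reactant end of the path and reaches O1 with a charge of -0.44 e at the transition state.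

Inside partner A the saddle point has a C7-C4 bond order of 1.36, a C3-C7 bond order of 1.39 and a C4-O1 bond order of 1.53. The alkene bond of partner B stands at a C2-C9 bond order of 1.43. The two new bonds compare directly: the bond order of C3-C2 at the transition state, 0.45, is larger than that of O1-C9, 0.28. C3-C2 has covered 45% of the way to its product bond order at the transition state, and O1-C9 has covered 30% of the way to its product bond order. The two forming bonds have made 38% of their change in bond order on average, with a synchronicity of 0.80 at the transition state.

Where on the path does this saddle point stand? The blind forecast that the transition state would be early holds: this is an early transition state.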